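The drawing comes first: `FC(F)[C:7]#[CH:5].C[S:4][OH:3]>>C[S@:4]([C:7](C(F)F)=[CH2:5])=[O:3]`. On the left, C7 carries the difluoromethyl group, and C5, the other alkyne carbon, carries one hydrogen. In the second molecule, S4 carries a methyl group and O3, and O3 carries H3. Reading across to the right, the sulfur ends up on C7, the carbon with the difluoromethyl group, and H3 ends up on C5, which becomes a methylene end. Two bonds form, C5-H3 and C7-S4, and one breaks, O3-H3. C5-C7 is drawn triple on the left and double on the right, and S4-O3 goes from single to double. As drawn, from left to right, this step is a syn addition of a sulfenic acid to an alkyne over five centres, giving the vinyl sulfoxide.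

As someone who makes molecules, I have two questions. How high is the barrier for this step, and how far apart do different levels of theory put it for this one saddle point? The saddle point and the minima on both sides were optimised at B3LYP-D3(BJ)/def2-SVP, and every other level named below is a single point on those structures. For the reckoning, the level is B3LYP-D3(BJ)/def2-SVP in the gas phase, the energies are given in electronic energy and a barrier is counted from the separated molecules, unless something else is named. Bringing the two molecules over the saddle point takes a barrier of 2.6 kcal/mol at B3LYP-D3(BJ)/def2-SVP in the gas phase, in electronic energy, above the separated molecules.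

Keeping the same functional and taking other basis sets, the calculation finds a barrier of 3.4 kcal/mol at B3LYP-D3(BJ)/6-31G(d)//B3LYP-D3(BJ)/def2-SVP in the gas phase, in electronic energy, above the separated molecules. The next basis set brings a barrier of 5.2 kcal/mol at B3LYP-D3(BJ)/def2-TZVP//B3LYP-D3(BJ)/def2-SVP in the gas phase, in electronic energy, above the separated molecules. Another functional on the same basis set as the geometry's level gives a barrier of 7.7 kcal/mol at ωB97X-D/def2-SVP//B3LYP-D3(BJ)/def2-SVP in the gas phase, in electronic energy, above the separated molecules. Another functional and another basis set in one go give a barrier of 10.4 kcal/mol at M06-2X/6-311+G(d,p)//B3LYP-D3(BJ)/def2-SVP in the gas phase, in electronic energy, above the separated molecules.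

Now the whole step, from the two molecules on the left to the vinyl sulfoxide on the right. The starting point is a reaction energy of -31.2 kcal/mol at B3LYP-D3(BJ)/def2-SVP in the gas phase, in electronic energy, between the separate, relaxed molecules of the two sides. The same functional with the other basis sets comes to a reaction energy of -36.3 kcal/mol at B3LYP-D3(BJ)/6-31G(d)//B3LYP-D3(BJ)/def2-SVP in the gas phase, in electronic energy, between the separate, relaxed molecules of the two sides and a reaction energy of -36.5 kcal/mol at B3LYP-D3(BJ)/def2-TZVP//B3LYP-D3(BJ)/def2-SVP in the gas phase, in electronic energy, between the separate, relaxed molecules of the two sides. The remaining two entries are a reaction energy of -29.8 kcal/mol at ωB97X-D/def2-SVP//B3LYP-D3(BJ)/def2-SVP in the gas phase, in electronic energy, between the separate, relaxed molecules of the two sides and a reaction energy of -25.2 kcal/mol at M06-2X/6-311+G(d,p)//B3LYP-D3(BJ)/def2-SVP in the gas phase, in electronic energy, between the separate, relaxed molecules of the two sides.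

Back to the barrier: how far does each level stand from the one that found the geometry? Taking the basis sets in turn, in electronic energy in the gas phase, the change from B3LYP-D3(BJ)/def2-SVP to B3LYP-D3(BJ)/6-31G(d)//B3LYP-D3(BJ)/def2-SVP moves the barrier, counted from the separated molecules, by 0.8 kcal/mol: the two values count as about the same. Next, in electronic energy in the gas phase, the change from B3LYP-D3(BJ)/def2-SVP to B3LYP-D3(BJ)/def2-TZVP//B3LYP-D3(BJ)/def2-SVP raises the barrier, counted from the separated molecules, by 2.6 kcal/mol. Turning to the other functionals, in electronic energy in the gas phase, the change from B3LYP-D3(BJ)/def2-SVP to ωB97X-D/def2-SVP//B3LYP-D3(BJ)/def2-SVP raises the barrier, counted from the separated molecules, by 5.1 kcal/mol. Finally, in electronic energy in the gas phase, the change from B3LYP-D3(BJ)/def2-SVP to M06-2X/6-311+G(d,p)//B3LYP-D3(BJ)/def2-SVP raises the barrier, counted from the separated molecules, by 7.8 kcal/mol. Outside that comparison, ωB97M-V/def2-TZVP, which benchmarks usually find more accurate, gives this step a barrier of 8.7 kcal/mol and a reaction energy of -35.3 kcal/mol on the same geometries.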